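Look at which groups sit at the reacting atoms in `C[C:1](C)=[N+:9](C1CCCC1)[BH3-:3]>>C[CH:1](C)[N:9](C1CCCC1)[BH2:3]`: on the left of the arrow, C1 carries two methyl groups, N9 carries a cyclopentyl group, and B3 carries three hydrogens, H3 among them. As drawn, from left to right, this step is a hydride shift from boron to carbon in the Lewis adduct of a borane and an imine. The step starts from the Lewis adduct of the borane and the imine, and the B-N bond stays; the saddle point and the path are computed here for that adduct alone, in the gas phase. What is the molecule on the left? It is a single adduct, neutral overall: C1 and N9 share a double bond, N9 has a formal positive charge, B3 has a formal negative charge, and B3-N9 is drawn as a single bond. What stands on the right? You again have one neutral molecule, this time with no formal charge on any atom. Its C1 bears the two methyl groups, the former H3 and N9; its N9 has three neighbours, namely C1, B3 and the cyclopentyl group; its B3 has two hydrogens. Which bonds differ between the two sides? The new bond is H3-C1, and the bond that is gone is B3-H3, as H3 passes from B3 to C1. C1-N9 drops to a single bond. All energies are electronic energies in the gas phase; reaction energies are differences between the reactant and the product, each at its lowest located minimum; both levels are run on one set of geometries, from B3LYP-D3(BJ)/def2-SVP. For this step the calculation gives a reaction energy of -22.6 kcal/mol at B3LYP-D3(BJ)/def2-SVP and of -21.2 kcal/mol at B3LYP-D3(BJ)/def2-TZVP; that is a shift of +1.4 kcal/mol. Over 108 counted steps of this class, the shift has a median of +1.3 kcal/mol, eight of ten from +0.9 kcal/mol to +1.6 kcal/mol; this step is among those counted and lies inside that span. Given a further step of the class, add 1.3 kcal/mol to its reaction energy at B3LYP-D3(BJ)/def2-SVP to estimate the one at B3LYP-D3(BJ)/def2-TZVP, with a margin of 0.4 kcal/mol, as far as that span reaches from the median; such a margin covers the move from one level to the other and says nothing of the error left at the second. For this step the rule yields -22.6 kcal/mol plus 1.3 kcal/mol, that is -21.3 kcal/mol, where B3LYP-D3(BJ)/def2-TZVP gives -21.2 kcal/mol; the two values lie 0.1 kcal/mol apart, inside the margin; the rule aside, 1.4 kcal/mol separates the value at B3LYP-D3(BJ)/def2-SVP from the value at B3LYP-D3(BJ)/def2-TZVP.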